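On seeing the structures, the forecaster thought of the thermal opening of a four-membered ring with one double bond inside it, in which one sigma bond is given up for a rearranged pair of pi bonds. The reactant `C[C:7]1(C)[N:2]=[C:4](O)[CH:6]1N` holds a ring of four atoms, C7, N2, C4 and C6. C7 bears two methyl groups, C4 a hydroxy group and C6 an amino group. In the product `C[C:7](C)=[N:2]/[C:4](O)=[CH:6]\N` the ring is open. C7-C6 breaks. C7-N2 rises to a double bond, C4-N2 drops to a single bond, and C4-C6 rises to a double bond.

The forecaster reasoned that every substituent would help the opening. The two methyl groups on C7 were expected to weaken the breaking bond and to support the imine carbon of the product. The amino group on C6 was expected to lend its lone pair to the orbital that develops on that carbon, which should bring the transition state down in energy. The forecaster argued that the hydroxy group and the ring nitrogen would polarise the four atoms, so that C6 should look like a carbanion and C7 like a cation as the bond stretches. From these points the forecaster concluded that the barrier should lie below that of a plain carbocyclic ring of this kind. On the geometry, it reasoned that a release of energy should place the transition state before the middle of the bond breaking. It thought as well that the rotation of the two termini would demand a stretched bond there. Weighing the two, the forecaster guessed a central transition state.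

The bookkeeping comes next. In what follows, by bond order is meant the Wiberg bond order in the IAO basis, by charge the IAO charge, at B3LYP-D3(BJ)/def2-SVP on the data set's geometries. The reacting atoms form a ring of four atoms at the saddle point, and the calculation gives a C7-C6 distance of 2.26 Å at the transition state. The calculation finds C7-C6 with a bond order of 0.44. On how far this bond has come: C7-C6 has made 58% of its change in bond order. For the three bonds that remain in the chain, the calculation gives C7-N2 with a bond order of 1.25, C4-N2 with a bond order of 1.48 and C4-C6 with a bond order of 1.23. On the two carbons of the breaking bond the calculation puts a charge of -0.15 e on C6 and a charge of 0.20 e on C7.

Energies need a convention: barriers are counted from the reactant as the data set optimised it on its own; unless something else is named they are given in electronic energy, in the gas phase, at B3LYP-D3/TZVP. The RGD1 data set gives the energies, at B3LYP-D3/TZVP; ours, on the set's geometries, are the bond orders and charges, at B3LYP-D3(BJ)/def2-SVP; the set assigned the saddle point to this reaction with a trained classifier, and it reports no path followed from it at a DFT level. The data set lists this step in the opposite direction: the side told here as the reactant is the one that it lists as the product, and the barrier told here is counted from the data set's own energies of the saddle point and of that side. For the ring opening the calculation gives a 40.4 kcal/mol barrier in electronic energy at B3LYP-D3/TZVP in the gas phase (above the reactant as the data set optimised it on its own). Between the two sides it gives a reaction energy of -2.9 kcal/mol in electronic energy at B3LYP-D3/TZVP in the gas phase (between the molecules of the two sides, each as the data set optimised it on its own). For the closure of the open chain back to the ring the calculation gives a reverse barrier in electronic energy at B3LYP-D3/TZVP in the gas phase (above the product as the data set optimised it on its own) that comes to 43.3 kcal/mol.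

The verdicts can be taken item by item. On the position of the transition state: the blind forecast that the transition state would be central holds: the transition state is central. On the length of the breaking bond: the blind forecast of 2.10 Å for C7-C6 at the transition state came out 0.16 Å too short. On the height of the barrier: the blind forecast of 27.0 kcal/mol for the barrier in electronic energy at B3LYP-D3/TZVP in the gas phase (above the reactant as the data set optimised it on its own) came out 13.4 kcal/mol too low.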